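What bonds change in `Fc1c(F)c(F)c(/[CH:7]=[CH:5]/[CH2:9][SiH3:1])c(F)c1F>>Fc1c(F)c(F)c([C@H:7]([CH:5]=[CH2:9])[SiH3:1])c(F)c1F`, and how high is the barrier of this step?

Si1-C7 has to be made, and Si1-C9 has to be broken. The step drawn here, read from left to right, is a 1,3-silyl shift of an allylsilane.

Let us take the reactant, `Fc1c(F)c(F)c(/[CH:7]=[CH:5]/[CH2:9][SiH3:1])c(F)c1F`, atom by atom. Its reacting part is a chain of three carbons, C7, C5 and C9, with a pentafluorophenyl ring at one end and silicon at the other. C7 carries that ring and one hydrogen. C5 carries one hydrogen and is joined to C7 by a double bond, drawn trans. C9 is a methylene carbon with two hydrogens, and it carries Si1, which bears three hydrogens of its own. The ring has six carbons: five bear fluorine, and the sixth is bonded to C7.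

Now the carbon chain. Silicon is only part of the change, and the two carbon-carbon bonds of the chain change in the same step. C9-C5, drawn single in the reactant, rises to a double bond. C5-C7, drawn double, drops to a single bond. The three hydrogens on silicon and the hydrogens on the chain carbons keep their places, and the ring with its fluorines is the same on both sides of the arrow.

The product is `[CH2:9]=[CH:5][C@H:7]([SiH3:1])c1c(F)c(F)c(F)c(F)c1F`. What is new in it is the Si1-C7 bond and the double bond between C5 and C9, which makes a vinyl group on C7. C7 now bears the ring, one hydrogen, silicon and C5, and it is drawn as a stereocentre. C9 now bears two hydrogens and its double bond to C5.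

Geometries from B3LYP-D3(BJ)/def2-SVP; on them electronic energies in the gas phase, barriers from the reactant at its lowest located minimum. This step's barrier reads 46.4 kcal/mol at B3LYP-D3(BJ)/def2-SVP and 46.0 kcal/mol at ωB97M-V/def2-TZVP, a move by -0.4 kcal/mol. The 135 steps of its class computed alike show -1.4 kcal/mol in the median for that change, eight of ten between -2.7 kcal/mol and 0.0 kcal/mol: this step lies inside that span. What to allow for on a next step of this class computed alike: 1.4 kcal/mol around the barrier at B3LYP-D3(BJ)/def2-SVP with the class's median added, as in eight of ten or more of these steps. On this step itself 46.4 kcal/mol with the median added gives 45.0 kcal/mol, 1.0 kcal/mol from the 46.0 kcal/mol at ωB97M-V/def2-TZVP: within that allowance; without the median added the miss is 0.4 kcal/mol; this step is one of the 135 steps counted.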